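`CC(C)C[C:1]1=[CH:4][CH:8]=[CH:2][CH2:3][S:7]1>>CC(C)C[C:1](/[CH:4]=[CH:8]\[CH:2]=[CH2:3])=[S:7]`

`COC(=O)[C:1]1=[CH:4][CH:8]=[CH:2][CH2:3][S:7]1>>COC(=O)[C:1](/[CH:4]=[CH:8]\[CH:2]=[CH2:3])=[S:7]`

The two reactions shown share their class: either one, taken from left to right as drawn, is a six-electron ring opening of a 2H-thiopyran, in which the bond from sulfur to the saturated ring carbon breaks, to an open-chain thiocarbonyl compound with a cis middle double bond.

The isobutyl member and the methoxycarbonyl member start from the same six-membered ring of five carbons and one sulfur. On each left-hand side, S7 is bonded to C1 and to the methylene carbon C3, and the ring double bonds are C1-C4 and C8-C2. On each right-hand side the ring is gone, and the same six atoms form an open chain in the sequence C3, C2, C8, C4, C1, S7. S7-C3 breaks, and no new connection appears between atoms. S7-C1 rises to a double bond. C3-C2 rises to a double bond. C8-C4 rises to a double bond. C4-C1 drops to a single bond. C2-C8 drops to a single bond. The one group changed is the substituent on C1. In the isobutyl member it is an isobutyl group, bonded to C1 through its methylene carbon. In the methoxycarbonyl member it is a methoxycarbonyl group, bonded to C1 through its carbonyl carbon. On both sides of each reaction the group sits directly on C1, an atom whose bonds change, and next to S7, one end of the bond that breaks.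

In the solvent model no structure is relaxed again: reactants and products stand as optimised in the gas phase; the reaction energies compared are electronic ones, from the single level B3LYP-D3(BJ)/def2-SVP; one definition serves both members: right-hand side less left-hand side, taken between the reactant and the product, each at its lowest located minimum; a difference of 1.0 kcal/mol or less is too close to call; above that, the lower reaction energy is the more negative or less positive one.

The isobutyl member's reaction energy in the gas phase amounts to 15.3 kcal/mol, the methoxycarbonyl member's to 19.2 kcal/mol; the two differ by 3.9 kcal/mol, with the isobutyl member the lower.

In a conductor-like polarizable continuum model of acetonitrile, 14.3 kcal/mol is computed as the reaction energy of the isobutyl member, 19.3 kcal/mol as that of the methoxycarbonyl member; the two differ by 5.0 kcal/mol, with the isobutyl member the lower.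

The difference, the methoxycarbonyl member's reaction energy less the isobutyl member's, is itself a reaction energy: that of a formal exchange, the methoxycarbonyl member's reaction run forwards and the isobutyl member's run backwards.

The step from the gas phase to the conductor-like model of acetonitrile changes the reaction energy of the isobutyl member by -1.0 kcal/mol and that of the methoxycarbonyl member by +0.1 kcal/mol; with its sign, the difference is +3.9 kcal/mol before and +5.0 kcal/mol after the change, 1.1 kcal/mol apart.

Within the class (222 counted pairs from 205 reactions), one reaction energy shifts by 1.5 kcal/mol and a pair's difference by 0.6 kcal/mol (median sizes); in eight pairs out of ten the difference changes by 1.3 kcal/mol at most; of 181 pairs with a lower member in the gas phase, that member is still the lower in the conductor-like model of acetonitrile in 173, the other one in none, and the call is too close in 8; that count includes this pair.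

In the case of one more pair from this class, carry the difference in the gas phase over unchanged; eight times out of ten the difference in the conductor-like model of acetonitrile lies within 1.3 kcal/mol of that; in 173 of the 181 ranked pairs the lower member stays the same; one reaction energy alone shifts by 1.5 kcal/mol in the median, at least double the 0.6 kcal/mol of a difference; whether the continuum model is right in itself, these counts do not say.

Held against that rule, this pair's difference changes by 1.1 kcal/mol, within the rule's 1.3 kcal/mol; in the gas phase as in the conductor-like model of acetonitrile, the lower reaction energy belongs to the isobutyl member.

How often such an estimate holds was counted on some computed cases of the class; for further cases it may hold less often.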